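`CS(=O)(=O)[C:5]([CH:2]=[CH2:6])=[CH2:8].FC(F)[CH:9]=[O:3]`

Start with what sits where. The methylsulfonyl group stands on C5, an inner carbon of the diene. The methylene end C8 is attached directly to C5, and C2 links C5 to the other methylene end, C6. On the other partner, the difluoromethyl group stands on the carbonyl carbon C9, and O3 is the carbonyl oxygen. Drawn out: `CS(=O)(=O)[C:5]([CH:2]=[CH2:6])=[CH2:8].FC(F)[CH:9]=[O:3]>>CS(=O)(=O)[C:5]1=[CH:2][CH2:6][C@H:9](C(F)F)[O:3][CH2:8]1`.

The step drawn here, read from left to right, is a hetero-Diels-Alder reaction of a diene with a heterodienophile.

Reading the two sides against each other: C6-C9 forms and C8-O3 forms, so a six-membered ring closes through O3. C9-O3 drops to a single bond. C6-C2 drops to a single bond, C5-C8 drops to a single bond, and C2-C5 rises to a double bond. This is the exo path, and the reacting atoms form a ring of six atoms at the transition state.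

The forecaster reasoned that the pairing would be a poor match for a normal-demand cycloaddition. It thought the methylsulfonyl group would drain electron density from the diene. The forecaster argued that the two fluorines would make C9 quite electrophilic but leave O3 a poor nucleophilic end. The forecaster assumed that the step would lean on an asynchronous transition state with some polar help. The forecaster expected an uncatalysed aldehyde addition of this kind to be slow in the gas phase. The forecaster expected a downhill step from two new sigma bonds at the cost of two pi bonds. The forecaster reasoned that it should be less downhill than an all-carbon case because the sacrificed carbonyl pi bond should be strong.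

Convention for these notes: here the level is ωB97M-V/def2-TZVP//B3LYP-D3(BJ)/def2-SVP in the gas phase, energies are told in electronic energy and a barrier is measured from the separated molecules, save where something else is named. The saddle point stands at a barrier that comes to 17.0 kcal/mol above the separated molecules, in electronic energy at ωB97M-V/def2-TZVP//B3LYP-D3(BJ)/def2-SVP in the gas phase. The blind forecast of 24.0 kcal/mol for the barrier in electronic energy above the separated molecules at ωB97M-V/def2-TZVP//B3LYP-D3(BJ)/def2-SVP in the gas phase was 7.0 kcal/mol too high.

Now the same geometries under other methods. On the geometries optimised at B3LYP-D3(BJ)/def2-SVP, the saddle point's and those of the minima on both sides, the barrier in electronic energy above the separated molecules in the gas phase comes to 10.4 kcal/mol at B3LYP-D3(BJ)/def2-SVP, 11.8 kcal/mol at M06-2X/6-31G(d), 16.7 kcal/mol at M06-2X/def2-TZVP, 12.3 kcal/mol at PBE0-D3(BJ)/def2-TZVP and 17.0 kcal/mol at ωB97M-V/def2-TZVP. Set against the geometry's own method, going from B3LYP-D3(BJ)/def2-SVP to M06-2X/6-31G(d)//B3LYP-D3(BJ)/def2-SVP, in electronic energy in the gas phase, raises the barrier, counted from the separated molecules, by 1.4 kcal/mol. With the larger basis on that functional, going from B3LYP-D3(BJ)/def2-SVP to M06-2X/def2-TZVP//B3LYP-D3(BJ)/def2-SVP, in electronic energy in the gas phase, raises the barrier, counted from the separated molecules, by 6.3 kcal/mol. The remaining comparison: going from B3LYP-D3(BJ)/def2-SVP to PBE0-D3(BJ)/def2-TZVP//B3LYP-D3(BJ)/def2-SVP, in electronic energy in the gas phase, raises the barrier, counted from the separated molecules, by 1.9 kcal/mol.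

Continuum solvent comes in last. At B3LYP-D3(BJ)/def2-SVP, in electronic energy, a conductor-like polarizable continuum model of acetonitrile in place of the gas phase moves the barrier, counted from the separated molecules, by 0.8 kcal/mol: the two values count as about the same. Next to it, at B3LYP-D3(BJ)/def2-SVP, in electronic energy, the SMD (solvation model based on density) continuum model of acetonitrile in place of the gas phase moves the barrier, counted from the separated molecules, by 0.1 kcal/mol: the two values count as about the same. Then the other solvent: at B3LYP-D3(BJ)/def2-SVP, in electronic energy, a conductor-like polarizable continuum model of toluene in place of the gas phase moves the barrier, counted from the separated molecules, by 0.4 kcal/mol: the two values count as about the same. And its second model: at B3LYP-D3(BJ)/def2-SVP, in electronic energy, the SMD (solvation model based on density) continuum model of toluene in place of the gas phase moves the barrier, counted from the separated molecules, by 0.1 kcal/mol: the two values count as about the same.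

Now where the step leads. The path ends with a reaction energy that comes to -32.0 kcal/mol between the minima at the two ends of the path, in electronic energy at ωB97M-V/def2-TZVP//B3LYP-D3(BJ)/def2-SVP in the gas phase. The smaller basis gives a reaction energy that comes to -29.6 kcal/mol between the minima at the two ends of the path, in electronic energy at B3LYP-D3(BJ)/def2-SVP in the gas phase. The separated molecules give a reaction energy that comes to -35.3 kcal/mol between the separate, relaxed molecules of the two sides, in electronic energy at ωB97M-V/def2-TZVP//B3LYP-D3(BJ)/def2-SVP in the gas phase. The blind forecast of -21.0 kcal/mol for the reaction energy in electronic energy between the separate, relaxed molecules of the two sides at ωB97M-V/def2-TZVP//B3LYP-D3(BJ)/def2-SVP in the gas phase was 14.3 kcal/mol too high.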